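`C[C:8](=[O:1])[C:7](C)(O)[O:6]O`

Start with the bonds, and keep the labels in view. C8-O6 forms, C7-O1 forms, C7-O6 breaks, and C8-O1 drops to a single bond. The labelled reactant is `C[C:8](=[O:1])[C:7](C)(O)[O:6]O`. Here C8 is the ketone carbon, doubly bonded to O1. Its neighbour C7 carries a methyl group, a hydroxyl group and the hydroperoxy group, which is attached through O6.

What does the product look like? It is `C[C:8]1([O:6]O)[O:1][C:7]1(C)O`. The hydroperoxy group now stands on C8, and O1 bridges C8 and C7, so a ring of three atoms has closed in the product. You can read the whole step as an exchange between two neighbouring carbons: O6 goes over to C8 while O1 reaches across to C7. At the saddle point the reacting atoms C8, O1, C7 and O6 form a ring of four atoms.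

The saddle point and the minima on both sides of it were optimised at B3LYP-D3(BJ)/def2-SVP; each other level is a single point on those geometries. Two questions are open for you. How high is the climb to this saddle point? And how much does that number move when the level is changed?

Before any energy you need the convention: unless something else is named, an energy here is an electronic energy at B3LYP-D3(BJ)/def2-SVP in the gas phase, and a barrier is counted from the minimum at the reactant end of the path. For the climb the calculation gives a barrier of 44.3 kcal/mol in electronic energy above the minimum at the reactant end of the path at B3LYP-D3(BJ)/def2-SVP in the gas phase. With the dispersion term taken out of the functional, the calculation gives a barrier of 44.4 kcal/mol in electronic energy above the minimum at the reactant end of the path at B3LYP/def2-SVP//B3LYP-D3(BJ)/def2-SVP in the gas phase. The next functional, with its own basis set, yields a barrier of 49.4 kcal/mol in electronic energy above the minimum at the reactant end of the path at M06-2X/def2-TZVP//B3LYP-D3(BJ)/def2-SVP in the gas phase. The remaining functional yields a barrier of 46.9 kcal/mol in electronic energy above the minimum at the reactant end of the path at ωB97M-V/def2-TZVP//B3LYP-D3(BJ)/def2-SVP in the gas phase.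

Where does the product end of the path lie? In the same order of levels, the calculation gives a reaction energy of 20.0 kcal/mol in electronic energy between the minima at the two ends of the path at B3LYP-D3(BJ)/def2-SVP in the gas phase. Next comes a reaction energy of 19.1 kcal/mol in electronic energy between the minima at the two ends of the path at B3LYP/def2-SVP//B3LYP-D3(BJ)/def2-SVP in the gas phase. Then you have a reaction energy of 16.9 kcal/mol in electronic energy between the minima at the two ends of the path at M06-2X/def2-TZVP//B3LYP-D3(BJ)/def2-SVP in the gas phase, and finally a reaction energy of 18.4 kcal/mol in electronic energy between the minima at the two ends of the path at ωB97M-V/def2-TZVP//B3LYP-D3(BJ)/def2-SVP in the gas phase.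

Now the shifts of the barrier against the geometry's own level. As for the dispersion term, at B3LYP-D3(BJ)/def2-SVP, in electronic energy, the D3(BJ) dispersion term moves the barrier, counted from the minimum at the reactant end of the path, by 0.0 kcal/mol, which counts as about the same. Going from B3LYP-D3(BJ)/def2-SVP to M06-2X/def2-TZVP//B3LYP-D3(BJ)/def2-SVP, in electronic energy in the gas phase, raises the barrier, counted from the minimum at the reactant end of the path, by 5.1 kcal/mol. Going from B3LYP-D3(BJ)/def2-SVP to ωB97M-V/def2-TZVP//B3LYP-D3(BJ)/def2-SVP, in electronic energy in the gas phase, raises the barrier, counted from the minimum at the reactant end of the path, by 2.5 kcal/mol.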